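`C[N+:3](=[CH2:7])[N-:8]C(=O)C(F)(F)F.O=C(C(F)(F)F)[CH:9]=[CH2:5]>>C[N:3]1[CH2:7][C@H:9](C(=O)C(F)(F)F)[CH2:5][N:8]1C(=O)C(F)(F)F`

`C[N+:3](=[CH2:7])[N-:8]C(=O)C(F)(F)F.C[CH:9]=[CH2:5]>>C[N:3]1[CH2:7][C@@H:9](C)[CH2:5][N:8]1C(=O)C(F)(F)F`

One class holds both reactions shown: taken from left to right as drawn, either one is a 1,3-dipolar cycloaddition of an azomethine imine to an alkene.

The single change between the two structures is the group on C9: a trifluoroacetyl group in the trifluoroacetyl member, a methyl group in the methyl member. On the left-hand side of each reaction stand two separate molecules. One is the same azomethine imine in both members: N3 carries a positive formal charge, a methyl group and a double bond to the methylene carbon C7, and it is bonded to N8, which carries a negative formal charge and a trifluoroacetyl group of its own. The other is the alkene, with C9 doubly bonded to the methylene carbon C5. On the right-hand side of each reaction stands one molecule, a five-membered ring of N3, C7, C9, C5 and N8 with no formal charges. Two bonds form, C7-C9 and N8-C5, and they close this ring. C7-N3 drops to a single bond, and C9-C5 drops to a single bond; no pair of atoms bonded on the left-hand side is parted on the right-hand side. On each side the changed group is attached directly to an atom whose bonds change: on the left-hand side C9 is an alkene carbon, on the right-hand side a ring carbon bonded to C7 and C5. In the trifluoroacetyl member the carbonyl carbon of the group is the atom attached to C9, and its oxygen and fluorine atoms lie further off; in the methyl member the attached atom is the methyl carbon.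

Lower means more negative or less positive, and a lower member is named only where the two differ by more than 1.0 kcal/mol; the structures of reactants and products were optimised once, in the gas phase, and both media use them; neither the kind of energy nor the level changes: each number is an electronic reaction energy at B3LYP-D3(BJ)/def2-SVP; both reaction energies are defined alike: the difference between the separate, relaxed molecules of the two sides, with the left-hand side subtracted. The reaction energies in the gas phase are -43.2 kcal/mol (the trifluoroacetyl member) and -44.3 kcal/mol (the methyl member): the methyl member is lower in reaction energy by 1.1 kcal/mol. The trifluoroacetyl member's reaction energy in a conductor-like polarizable continuum model of toluene amounts to -40.6 kcal/mol, the methyl member's to -42.0 kcal/mol: a difference of 1.4 kcal/mol, and the methyl member lies lower. Run the methyl member's reaction forwards and the trifluoroacetyl member's backwards, on paper: the energy of that exchange is the methyl member's reaction energy less the trifluoroacetyl member's. Between the gas phase and the conductor-like model of toluene the shifts in reaction energy are +2.6 kcal/mol for the trifluoroacetyl member, +2.3 kcal/mol for the methyl member; that takes the difference from -1.1 kcal/mol to -1.4 kcal/mol: a change of 0.3 kcal/mol. From 303 reactions of this class 288 pairs were formed and counted: signs aside, the median is 2.9 kcal/mol for a reaction energy's shift and 0.4 kcal/mol for a difference's change, and 0.8 kcal/mol bounds the change in eight pairs out of ten; for the 200 pairs that can be ranked in the gas phase, the ranking in the conductor-like model of toluene is the same in 184, reversed in none and too close to call in 16; the pairs counted for the class include this pair. If a further pair from the class is to be judged, take the difference as it stands in the gas phase and use that value in the conductor-like model of toluene: eight pairs out of ten stay within 0.8 kcal/mol; the ranking is kept in 184 of 200 ranked pairs; one reaction energy alone shifts by 2.9 kcal/mol in the median, at least double the 0.4 kcal/mol of a difference; the counts compare one setting with the other and give no verdict on the continuum model. This pair's own difference changes by 0.3 kcal/mol between the two settings, within the rule's 0.8 kcal/mol; the ranking is the same both times: the methyl member lies lower in the gas phase and in the conductor-like model of toluene.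

How often such an estimate holds was counted on some computed cases of the class; for further cases it may hold less often.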